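Start with the bonds that have to be made and broken, and read them by their atom labels off the reaction as drawn: `C[S@@:4](=[N:8]S(=O)(=O)C(F)F)[C:2](C)(C)[CH3:3]>>C[S:4][NH:8]S(=O)(=O)C(F)F.C[C:2](C)=[CH2:3]`. The step drawn here, read from left to right, is a syn elimination of a sulfilimine over five centres, the nitrogen taking the beta hydrogen, giving an alkene and a sulfenamide. Which bond is new on the product side? H3-N8 forms. Which bonds are gone? H3-C3 breaks, and C2-S4 breaks. What do you have on the left? One molecule, the sulfilimine `C[S@@:4](=[N:8]S(=O)(=O)C(F)F)[C:2](C)(C)[CH3:3]`. Its S4 is bonded to a methyl group, to C2 of a tert-butyl group, and by a double bond to N8. N8 carries the difluoromethylsulfonyl group. C2 holds two methyl groups besides C3, and C3 is a further methyl carbon, with H3 as one of its three hydrogens. And on the right? Two separate molecules. The first is the sulfenamide `C[S:4][NH:8]S(=O)(=O)C(F)F`: S4 has a single bond to its methyl group and a single bond to N8, and N8 bears the former H3 and the difluoromethylsulfonyl group. The second is the alkene `[CH2:3]=[C:2](C)C`: C3-C2 rises to a double bond, C2 bears two methyl groups, and C3 is a methylene end. A reaction energy is the difference between the separate, relaxed molecules of the two sides; one set of geometries, optimised at B3LYP-D3(BJ)/def2-SVP, serves both levels; the energies are electronic, in the gas phase. At B3LYP/def2-SVP this step's reaction energy is -7.3 kcal/mol; at B3LYP-D3(BJ)/def2-SVP it is 2.8 kcal/mol; that is a shift of +10.1 kcal/mol; the two levels give the reaction energy opposite signs. Among the 95 steps counted for this class, the median shift is +6.2 kcal/mol and eight of ten fall between +5.5 kcal/mol and +9.0 kcal/mol; this step, one of those counted, lies over that span. With a further step of this class in hand, the estimate of the reaction energy at B3LYP-D3(BJ)/def2-SVP is the value at B3LYP/def2-SVP plus 6.2 kcal/mol, with a margin of 2.8 kcal/mol (how far that span reaches from its median); what the margin covers is the shift's spread among the counted steps, not the error of either level. Applied to this step, the rule turns -7.3 kcal/mol into -1.1 kcal/mol (plus 6.2 kcal/mol); at B3LYP-D3(BJ)/def2-SVP the calculation gives 2.8 kcal/mol; the two values lie 3.9 kcal/mol apart, outside the margin; without the median shift the two values lie 10.1 kcal/mol apart.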